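Two bonds have to be made in `CC(=O)/[CH:3]=[N+:1](/C)[O-:8].CO/[CH:6]=[CH:9]/C>>CO[C@@H:6]1[O:8][N:1](C)[C@H:3](C(C)=O)[C@H:9]1C`: C3-C9 forms, and O8-C6 forms. The drawing shows no bond that has to be broken outright. C3-N1 drops to a single bond, and C9-C6 drops to a single bond.

As drawn, from left to right, this step is a 1,3-dipolar cycloaddition of a nitrone to an alkene.

What do the structures carry? C3 bears the non-reacting carbonyl group, N1 a methyl group, C6 a methoxy group and C9 a methyl group. The product holds a five-membered ring of O8, N1, C3, C9 and C6.

Where was the saddle point located? It was optimised at B3LYP-D3(BJ)/def2-SVP in gas phase, as were the minima on both sides. At the saddle point the reacting atoms form a ring of five atoms, and the shape is endo, with the carbonyl group on C3 s-trans to the reacting C3-N1 double bond. Every other level here is a single point on these geometries. How high is the barrier, what is the reaction energy, and how far do the numbers differ from level to level?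

Energies are given in electronic energy at B3LYP-D3(BJ)/def2-SVP in the gas phase and a barrier is counted from the separated molecules, unless something else is named. The calculation gives a barrier of 7.9 kcal/mol at B3LYP-D3(BJ)/def2-SVP in the gas phase, in electronic energy, above the separated molecules. Beside it stands a reaction energy of -31.8 kcal/mol at B3LYP-D3(BJ)/def2-SVP in the gas phase, in electronic energy, between the separate, relaxed molecules of the two sides.

What remains once the dispersion term is taken off this level? The step then has a barrier of 17.6 kcal/mol at B3LYP/def2-SVP//B3LYP-D3(BJ)/def2-SVP in the gas phase, in electronic energy, above the separated molecules. Its energy balance is a reaction energy of -24.0 kcal/mol at B3LYP/def2-SVP//B3LYP-D3(BJ)/def2-SVP in the gas phase, in electronic energy, between the separate, relaxed molecules of the two sides. At B3LYP-D3(BJ)/def2-SVP, in electronic energy, the D3(BJ) dispersion term lowers the barrier, counted from the separated molecules, by 9.7 kcal/mol.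

What does another basis set give with the dispersion term kept? The step has a barrier of 12.8 kcal/mol at B3LYP-D3(BJ)/def2-TZVP//B3LYP-D3(BJ)/def2-SVP in the gas phase, in electronic energy, above the separated molecules. Its energy balance is a reaction energy of -25.2 kcal/mol at B3LYP-D3(BJ)/def2-TZVP//B3LYP-D3(BJ)/def2-SVP in the gas phase, in electronic energy, between the separate, relaxed molecules of the two sides. With B3LYP-D3(BJ)/def2-SVP as the reference, B3LYP-D3(BJ)/def2-TZVP//B3LYP-D3(BJ)/def2-SVP gives a barrier, counted from the separated molecules, that is 4.9 kcal/mol higher, in electronic energy in the gas phase.

What of another functional on the basis set of the geometry's own level? Here the step has a barrier of 10.3 kcal/mol at ωB97X-D/def2-SVP//B3LYP-D3(BJ)/def2-SVP in the gas phase, in electronic energy, above the separated molecules. Its energy balance is a reaction energy of -39.6 kcal/mol at ωB97X-D/def2-SVP//B3LYP-D3(BJ)/def2-SVP in the gas phase, in electronic energy, between the separate, relaxed molecules of the two sides. With B3LYP-D3(BJ)/def2-SVP as the reference, ωB97X-D/def2-SVP//B3LYP-D3(BJ)/def2-SVP gives a barrier, counted from the separated molecules, that is 2.4 kcal/mol higher, in electronic energy in the gas phase.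

And that functional on the other basis set? The step has a barrier of 15.1 kcal/mol at ωB97X-D/def2-TZVP//B3LYP-D3(BJ)/def2-SVP in the gas phase, in electronic energy, above the separated molecules. Its energy balance is a reaction energy of -33.5 kcal/mol at ωB97X-D/def2-TZVP//B3LYP-D3(BJ)/def2-SVP in the gas phase, in electronic energy, between the separate, relaxed molecules of the two sides. With B3LYP-D3(BJ)/def2-SVP as the reference, ωB97X-D/def2-TZVP//B3LYP-D3(BJ)/def2-SVP gives a barrier, counted from the separated molecules, that is 7.2 kcal/mol higher, in electronic energy in the gas phase.

One level remains, and it differs from the others in both functional and basis set. What does it give? The step has a barrier of 10.3 kcal/mol at M06-2X/6-31G(d)//B3LYP-D3(BJ)/def2-SVP in the gas phase, in electronic energy, above the separated molecules. Its energy balance is a reaction energy of -42.3 kcal/mol at M06-2X/6-31G(d)//B3LYP-D3(BJ)/def2-SVP in the gas phase, in electronic energy, between the separate, relaxed molecules of the two sides. With B3LYP-D3(BJ)/def2-SVP as the reference, M06-2X/6-31G(d)//B3LYP-D3(BJ)/def2-SVP gives a barrier, counted from the separated molecules, that is 2.4 kcal/mol higher, in electronic energy in the gas phase. Endo and exo go by the alkene's methyl group here, and not by its ether group.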